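The 3-methoxyphenyl member is `COc1cccc([S@@:8](=O)[O:9][CH2:4][CH:5]=[CH2:6])c1>>COc1cccc([S:8](=O)([CH2:6][CH:5]=[CH2:4])=[O:9])c1`, and the 2-fluorophenyl member is `O=[S@:8](c1ccccc1F)[O:9][CH2:4][CH:5]=[CH2:6]>>O=[S:8](c1ccccc1F)([CH2:6][CH:5]=[CH2:4])=[O:9]`.

Taken from left to right as drawn, each of the two reactions is a [2,3] rearrangement of an allyl sulfinate to an allyl sulfone.

The 3-methoxyphenyl member and the 2-fluorophenyl member share one reacting core, and its atoms carry the same labels in each: S8, O9 and the three-carbon allyl chain C4, C5, C6. On the left-hand side of each reaction, S8 carries an aryl ring, a doubly bonded oxygen and the singly bonded O9. O9 holds the chain through C4, and the chain ends in a double bond between C5 and C6. The right-hand side is the sulfone, with the chain held on sulfur through C6 and ending in a terminal methylene at C4. There C6-S8 is a new bond and C4-O9 is lost. C6-C5 drops to a single bond, C5-C4 rises to a double bond, and O9-S8 rises to a double bond. The one group changed is the aryl ring: 3-methoxyphenyl in one member, 2-fluorophenyl in the other. On both sides of each reaction it sits directly on S8, an atom whose bonds change. In the 2-fluorophenyl member the fluorine stands on the ring carbon next to the one bonded to S8. In the 3-methoxyphenyl member one ring carbon lies between the methoxy-bearing carbon and the one bonded to S8.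

Neither the kind of energy nor the medium changes: each number is an electronic reaction energy in the gas phase; a difference of 1.0 kcal/mol or less is too close to call; above that, the lower reaction energy is the more negative or less positive one; structures are not part of the comparison: reactants and products are those optimised at B3LYP-D3(BJ)/def2-SVP for both levels; one definition serves both members: right-hand side less left-hand side, taken between the reactant and the product, each at its lowest located minimum.

For the reaction energy at B3LYP-D3(BJ)/def2-SVP the calculation returns 1.4 kcal/mol for the 3-methoxyphenyl member and 4.4 kcal/mol for the 2-fluorophenyl member; the two differ by 3.0 kcal/mol, with the 3-methoxyphenyl member the lower.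

The reaction energies at B3LYP-D3(BJ)/def2-TZVP are -12.3 kcal/mol (the 3-methoxyphenyl member) and -10.5 kcal/mol (the 2-fluorophenyl member): the 3-methoxyphenyl member is lower in reaction energy by 1.8 kcal/mol.

On paper, the 2-fluorophenyl member's reaction forwards and the 3-methoxyphenyl member's backwards add up to an exchange, whose energy is the 2-fluorophenyl member's reaction energy less the 3-methoxyphenyl member's.

Putting B3LYP-D3(BJ)/def2-TZVP in place of B3LYP-D3(BJ)/def2-SVP shifts the 3-methoxyphenyl member's reaction energy by -13.7 kcal/mol and the 2-fluorophenyl member's by -14.9 kcal/mol; that takes the difference from +3.0 kcal/mol to +1.8 kcal/mol: a change of 1.2 kcal/mol.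

From 66 reactions of this class 98 pairs were formed and counted: the median sizes are 14.0 kcal/mol for the shift of a reaction energy and 0.4 kcal/mol for the change of a difference; in eight pairs out of ten the change stays at 0.8 kcal/mol or less; a lower member can be named at B3LYP-D3(BJ)/def2-SVP in 62 pairs: at B3LYP-D3(BJ)/def2-TZVP the same member is lower in 54, the other in none, and the call is too close in 8; the pairs counted for the class include this pair.

Looking ahead to the next pair of this class, take the difference at B3LYP-D3(BJ)/def2-TZVP to be its value at B3LYP-D3(BJ)/def2-SVP: within 0.8 kcal/mol of that value eight times out of ten; of the 62 ranked pairs the ranking survives in 54; one reaction energy alone shifts by 14.0 kcal/mol in the median, at least double the 0.4 kcal/mol of a difference; the 0.8 kcal/mol reflects how the differences scatter, not how accurate either level is.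

In this pair the difference changes by 1.2 kcal/mol, outside the rule's 0.8 kcal/mol; the ranking is the same both times: the 3-methoxyphenyl member lies lower at B3LYP-D3(BJ)/def2-SVP and at B3LYP-D3(BJ)/def2-TZVP.

How often such an estimate holds was counted on some computed cases of the class; for further cases it may hold less often.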